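`C/[C:8](=[N:5]\O)[CH2:3][C:6](N)=O`

I start with the ring. At the saddle point the reacting atoms C6, N5, C8 and C3 form a ring of four atoms. Every bond that changes lies in it.

Now the structures. The reactant is `C/[C:8](=[N:5]\O)[CH2:3][C:6](N)=O`. C8 carries a methyl group, a double bond to N5 and a single bond to the methylene C3. N5 carries a hydroxyl group. C3 holds the amide carbon C6. The product is `C[C:8]([N:5](O)[C:6](N)=O)=[CH2:3]`. There C6 sits on N5, and C3 is a terminal methylene.

I go round the ring, bond by bond. C6-N5 forms. C3-C6 breaks. C3-C8 rises to a double bond. C8-N5 drops to a single bond. So the amide group migrates from carbon to nitrogen, across C8. One bond forms and one breaks, in the same step.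

The saddle point and the minima on both sides of it were optimised at B3LYP-D3(BJ)/def2-SVP. The other levels are single points on those geometries.

Here I need energies, and a convention for them: what follows is electronic energy at B3LYP-D3(BJ)/def2-SVP in the gas phase wherever nothing else is named, with each barrier counted from the minimum at the reactant end of the path.

What is open? How high is the barrier? What does the dispersion term do to it? How does the number differ at each of the other levels?

I take the shifts as my starting point, and begin with the dispersion term. At B3LYP-D3(BJ)/def2-SVP, in electronic energy, the D3(BJ) dispersion term moves the barrier, counted from the minimum at the reactant end of the path, by 0.2 kcal/mol, which counts as about the same.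

Next the change of level, one name at a time. In electronic energy in the gas phase, the change from B3LYP-D3(BJ)/def2-SVP to M06-2X/def2-TZVP//B3LYP-D3(BJ)/def2-SVP moves the barrier, counted from the minimum at the reactant end of the path, by 0.9 kcal/mol, which counts as about the same.

Then the remaining level. In electronic energy in the gas phase, the change from B3LYP-D3(BJ)/def2-SVP to ωB97M-V/def2-TZVP//B3LYP-D3(BJ)/def2-SVP moves the barrier, counted from the minimum at the reactant end of the path, by 0.6 kcal/mol, which counts as about the same.

Now the barriers themselves, in that order of levels. For the migration of C6 the calculation gives a barrier in electronic energy above the minimum at the reactant end of the path at B3LYP-D3(BJ)/def2-SVP in the gas phase that comes to 62.8 kcal/mol. With the dispersion term left out I have a barrier in electronic energy above the minimum at the reactant end of the path at B3LYP/def2-SVP//B3LYP-D3(BJ)/def2-SVP in the gas phase that comes to 63.0 kcal/mol. Then comes a barrier in electronic energy above the minimum at the reactant end of the path at M06-2X/def2-TZVP//B3LYP-D3(BJ)/def2-SVP in the gas phase that comes to 63.7 kcal/mol. The fourth entry is a barrier in electronic energy above the minimum at the reactant end of the path at ωB97M-V/def2-TZVP//B3LYP-D3(BJ)/def2-SVP in the gas phase that comes to 63.4 kcal/mol.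

The reaction energies get their own paragraph. How does the product minimum stand against the reactant minimum? The optimised minima yield an 8.2 kcal/mol reaction energy in electronic energy between the minima at the two ends of the path at B3LYP-D3(BJ)/def2-SVP in the gas phase. The level that omits the dispersion term has an 8.9 kcal/mol reaction energy in electronic energy between the minima at the two ends of the path at B3LYP/def2-SVP//B3LYP-D3(BJ)/def2-SVP in the gas phase. Next I note an 8.0 kcal/mol reaction energy in electronic energy between the minima at the two ends of the path at M06-2X/def2-TZVP//B3LYP-D3(BJ)/def2-SVP in the gas phase. I close the set with a 9.7 kcal/mol reaction energy in electronic energy between the minima at the two ends of the path at ωB97M-V/def2-TZVP//B3LYP-D3(BJ)/def2-SVP in the gas phase.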